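`C[C:3]1(C)[C:1](=O)[O:8][C@@H:6]1c1ccoc1>>C[C:3](C)=[CH:6]c1ccoc1.O=[C:1]=[O:8]`

`COC(OC)[C@H:6]1[O:8][C:1](=O)[C:3]1(C)C>>COC(OC)[CH:6]=[C:3](C)C.O=[C:1]=[O:8]`

As drawn, from left to right, either reaction is a loss of carbon dioxide from a beta-lactone ([2+2] cycloreversion to an alkene).

Both reactions start from the same core: a four-membered ring with C1, O8, C6 and C3 in turn around it. C1 is the carbonyl carbon and O8 the ring oxygen. C3 carries two methyl groups, and C6 carries one hydrogen and one further group. The 3-furyl member and the dimethoxymethyl member come apart in the same way: C3-C1 breaks and C6-O8 breaks. C3-C6 rises to a double bond, and O8-C1 rises to a double bond. The one thing that differs between the two members is the group on C6. C6 is itself a reacting atom, at one end of both C6-O8 and C3-C6, and the group sits directly on it. In the 3-furyl member, that group is a five-membered ring holding one oxygen, joined to C6 through a ring carbon. In the dimethoxymethyl member, it is a single carbon bearing one hydrogen and two methoxy groups. Each reaction gives two products: carbon dioxide, made up of C1, O8 and the carbonyl oxygen, and an alkene with the two methyl groups on C3 and the varied group on C6.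

One set of geometries, from B3LYP-D3(BJ)/def2-SVP, serves both kinds of energy, and the harmonic frequencies come from there too; every barrier below is computed at B3LYP-D3(BJ)/def2-SVP in the gas phase; either member's barrier starts from the reactant at its lowest located minimum; gaps of 1.0 kcal/mol or less are left uncalled; the free energies are for 298.15 K, each molecule taken as an ideal gas at 1 atm.

For the 3-furyl member the barrier in electronic energy is 32.6 kcal/mol, for the dimethoxymethyl member it is 40.3 kcal/mol: the 3-furyl member has the lower one, by 7.7 kcal/mol.

The 3-furyl member's barrier stands at 30.3 kcal/mol and the dimethoxymethyl member's at 37.5 kcal/mol in free energy: the 3-furyl member has the lower one, by 7.2 kcal/mol.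

Between electronic energy and free energy the two barriers move by -2.3 kcal/mol (the 3-furyl member) and -2.8 kcal/mol (the dimethoxymethyl member): the gap (the dimethoxymethyl member's barrier less the 3-furyl member's) goes from +7.7 kcal/mol to +7.2 kcal/mol and so moves by 0.5 kcal/mol.

Taking the counted pairs of the class together, 196 pairs of 106 reactions, the same change of the kind of energy moves a barrier by 3.1 kcal/mol in the median and a pair's gap by 0.3 kcal/mol, sizes without sign; eight of ten gaps move by 0.7 kcal/mol or less; 151 of the pairs have a gap that is called in electronic energy: in free energy the order is kept in 142 of these, turned round in none and too close to call in 9; this pair is one of those counted.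

Where a further pair of the class comes in, the estimate of the gap in free energy is the gap in electronic energy, to within 0.7 kcal/mol in eight cases of ten; against a gap's 0.3 kcal/mol, a barrier's own median move is 3.1 kcal/mol: twice as much or more; how true the harmonic treatment is lies outside these numbers.

With 0.5 kcal/mol, the move of this pair's gap lies within the 0.7 kcal/mol that eight of ten keep; the pair's order holds: the 3-furyl member has the lower barrier in electronic energy and in free energy.

How often such an estimate holds was counted on some computed cases of the class; for further cases it may hold less often.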